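`CC(C)(c1c(F)c(F)c(F)c(F)c1F)[C:8]#[CH:5].C[S:4][OH:2]>>CC(C)(c1c(F)c(F)c(F)c(F)c1F)/[CH:8]=[CH:5]/[S@:4](C)=[O:2]`

`CC(C)(c1cccc(Cl)c1)[C:8]#[CH:5].C[S:4][OH:2]>>CC(C)(c1cccc(Cl)c1)/[CH:8]=[CH:5]/[S@:4](C)=[O:2]`

Each of the two reactions drawn here, read from left to right, is a syn addition of a sulfenic acid to an alkyne over five centres, giving the vinyl sulfoxide.

Both reactions share the sulfenic acid `C[S:4][OH:2]`, a chain in which a methyl group sits on S4, S4 is bonded to O2, and O2 carries H2. Both also share the reacting part of the alkyne: a terminal triple bond between C8 and C5, with one hydrogen on C5 and a quaternary carbon on C8. That quaternary carbon holds two methyl groups and an aryl ring. Two bonds form: C8-H2 at the internal alkyne carbon and C5-S4 at the terminal one. One bond breaks, O2-H2. C8-C5 is a triple bond in the alkyne and a double bond in the product, and S4-O2 goes from a single bond to a double bond. The one group that differs is the aryl ring. In the pentafluorophenyl member, fluorine occupies all five ring positions open to substitution. In the 3-chlorophenyl member, a single chlorine stands meta to the ring's point of attachment, and the other four positions bear hydrogen. The ring is bonded to the quaternary carbon and that carbon to C8, so one carbon lies between the ring and the reacting atom C8. In each vinyl sulfoxide product, S4 carries its methyl group and O2, and S4 and the quaternary carbon stand trans across the double bond. S4 is drawn as a stereocentre with one configuration.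

Two barriers that lie 1.0 kcal/mol or less apart count as too close to call; both members' barriers are counted from the separated molecules; electronic energy and the gas phase hold for every barrier here; each structure is the one optimised at B3LYP-D3(BJ)/def2-SVP, whatever the level of its energy.

The pentafluorophenyl member comes to a barrier of 6.5 kcal/mol at B3LYP-D3(BJ)/def2-SVP, the 3-chlorophenyl member to one of 8.5 kcal/mol, a gap of 2.0 kcal/mol with the pentafluorophenyl member as the lower.

The pentafluorophenyl member's barrier stands at 13.1 kcal/mol and the 3-chlorophenyl member's at 14.7 kcal/mol at ωB97M-V/def2-TZVP; between the two lies a gap of 1.6 kcal/mol, the pentafluorophenyl member being the lower.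

The change from B3LYP-D3(BJ)/def2-SVP to ωB97M-V/def2-TZVP moves the pentafluorophenyl member's barrier by +6.6 kcal/mol and the 3-chlorophenyl member's by +6.2 kcal/mol; the gap between the two, counted as the 3-chlorophenyl member's barrier less the pentafluorophenyl member's, changes from +2.0 kcal/mol to +1.6 kcal/mol, by 0.4 kcal/mol.

Taking the counted pairs of the class together, 212 pairs of 169 reactions, barriers move by 6.2 kcal/mol in the median, gaps by 0.3 kcal/mol, each taken without its sign; in eight of ten pairs the gap moves by 0.6 kcal/mol at most; where the gap is called at B3LYP-D3(BJ)/def2-SVP, in 99 pairs, the order holds at ωB97M-V/def2-TZVP in 91, turns in none and is too close to call in 8; the count holds this pair too.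

Should a further pair of this class come up, take the gap at B3LYP-D3(BJ)/def2-SVP as the estimate of the gap at ωB97M-V/def2-TZVP, usually to within 0.6 kcal/mol; the barriers themselves move at least twice as far: 6.2 kcal/mol in the median against 0.3 kcal/mol; the 0.6 kcal/mol comes from the spread of the gaps' moves and holds nothing of the error of either level.

The gap of this pair moves by 0.4 kcal/mol, which lies within the 0.6 kcal/mol of eight in ten; the pair's order holds: the pentafluorophenyl member has the lower barrier at B3LYP-D3(BJ)/def2-SVP and at ωB97M-V/def2-TZVP.

How often such an estimate holds was counted on some computed cases of the class; for further cases it may hold less often.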